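Question: how high is the barrier of the allyl shift in `C=CCOc1cccc(N(C)C)c1`, and by how much does the number differ from one level of theory to the next?

Start with the structures as drawn, `CN(C)[c:7]1ccc[c:3]([O:5][CH2:8][CH:10]=[CH2:6])[cH:4]1>>CN(C)[C:7]1=CC=C[C:3](=[O:5])[C@@H:4]1[CH2:6][CH:10]=[CH2:8]`. The reactant is a six-membered carbon ring that carries two groups. C3 holds the oxygen O5, and O5 is tied through the methylene carbon C8 to the vinyl unit made of C10 and the terminal methylene C6. C7 holds the dimethylamino group. Between C3 and C7 lies C4, a ring carbon with one hydrogen, so the reacting ring position has the ether oxygen's carbon on one side and the amine-bearing carbon on the other.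

In the product `[CH2:8]=[CH:10][CH2:6][C@H:4]1[C:3](=[O:5])C=CC=[C:7]1N(C)C` the allyl chain sits on C4 and is attached by its other end. Reading the two drawings against each other gives the bond changes. C4-C6 forms. O5-C8 breaks. C3-O5 rises to a double bond, which turns the ether oxygen into a ketone oxygen. C8-C10 rises to a double bond. C10-C6 drops to a single bond. C4 now has four single bonds and is a stereocentre, and the ring is drawn as a dienone that still bears the dimethylamino group on C7.

At the saddle point the atoms C3, C4, C6, C10, C8 and O5 form a six-membered ring, in a boat shape; C7 lies outside that ring.

What is open are the numbers. How high is the barrier on the geometry's own level? What does the dispersion term contribute to it? What does each further level give as a single point on the same optimised structures?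

The convention comes before any energy: unless something else is named, an energy here is an electronic energy at B3LYP-D3(BJ)/def2-SVP in the gas phase, and a barrier is counted from the reactant at its lowest located minimum. For the product side, the computed result is a 5.1 kcal/mol reaction energy in electronic energy between the separate, relaxed molecules of the two sides at B3LYP-D3(BJ)/def2-SVP in the gas phase. As for the heights, the barrier in electronic energy above the reactant at its lowest located minimum in the gas phase, always with the saddle point and the minima on both sides as optimised at B3LYP-D3(BJ)/def2-SVP, comes to 36.2 kcal/mol at B3LYP-D3(BJ)/def2-SVP, 38.3 kcal/mol at B3LYP/6-31G(d), 40.1 kcal/mol at B3LYP/def2-SVP, 42.7 kcal/mol at M06-2X/6-311+G(d,p), 44.4 kcal/mol at M06-2X/def2-TZVP and 40.7 kcal/mol at ωB97X-D/6-311+G(d,p).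

The differences can be taken level by level, beginning with the dispersion term: at B3LYP-D3(BJ)/def2-SVP, in electronic energy, the D3(BJ) dispersion term lowers the barrier, counted from the reactant at its lowest located minimum, by 3.9 kcal/mol. With the same functional name and the other basis set, set against B3LYP-D3(BJ)/def2-SVP, B3LYP/6-31G(d)//B3LYP-D3(BJ)/def2-SVP raises the barrier, counted from the reactant at its lowest located minimum, by 2.1 kcal/mol, both in electronic energy in the gas phase (this shift includes the effect of dropping the dispersion correction). Next come the two single points of the second functional name, of which one is this: set against B3LYP-D3(BJ)/def2-SVP, M06-2X/6-311+G(d,p)//B3LYP-D3(BJ)/def2-SVP raises the barrier, counted from the reactant at its lowest located minimum, by 6.5 kcal/mol, both in electronic energy in the gas phase. For its partner, set against B3LYP-D3(BJ)/def2-SVP, M06-2X/def2-TZVP//B3LYP-D3(BJ)/def2-SVP raises the barrier, counted from the reactant at its lowest located minimum, by 8.2 kcal/mol, both in electronic energy in the gas phase. For the remaining level, set against B3LYP-D3(BJ)/def2-SVP, ωB97X-D/6-311+G(d,p)//B3LYP-D3(BJ)/def2-SVP raises the barrier, counted from the reactant at its lowest located minimum, by 4.6 kcal/mol, both in electronic energy in the gas phase.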